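`C[CH2:1][S:8][S@:5](c1cccc(C(F)(F)F)c1)=[O:7]`

In the reactant, C1 carries a methyl group and two hydrogens, one of them H1, and its fourth bond joins it to S8; S8 in turn is bonded to S5, and S5 carries O7 and a benzene ring with a trifluoromethyl group meta to S5: `C[CH2:1][S:8][S@:5](c1cccc(C(F)(F)F)c1)=[O:7]>>C[CH:1]=[S:8].FC(F)(F)c1cccc([S:5][OH:7])c1`. The step drawn here, read from left to right, is a syn elimination of a thiosulfinate over five centres, giving a thiocarbonyl compound and a sulfenic acid.

The left side holds one molecule and the right side holds two. One of the two is `C[CH:1]=[S:8]`, the thiocarbonyl compound, built from the ethyl group of the reactant and S8; in it, C1 bears the methyl group and one hydrogen. The other is `[OH:7][S:5]c1cccc(C(F)(F)F)c1`, the sulfenic acid, in which S5 is bonded to a ring carbon and to O7, and O7 bears the former H1. One new bond stands on the product side, H1-O7, and H1 passes from C1 to O7. Two bonds are gone: H1-C1 and S8-S5. The loss of S8-S5 removes the one link between the two product fragments. C1-S8 rises to a double bond. The sulfur-oxygen bond is drawn double on the left and single on the right. S5 is a stereocentre on the left, with its configuration specified in the drawing, and is none on the right, where it has two neighbours. The atoms whose bonds change as drawn are five: C1, H1, O7, S5 and S8. No atom on either side carries a formal charge as drawn.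

Each reaction energy is taken between the separate, relaxed molecules of the two sides; all energies are electronic energies in the gas phase; the two levels differ in how the energy is computed, not in the structures: the geometries are those of B3LYP-D3(BJ)/def2-SVP. For this step the calculation gives a reaction energy of 13.7 kcal/mol at B3LYP-D3(BJ)/def2-SVP and of 19.6 kcal/mol at ωB97M-V/def2-TZVP, a shift of +5.9 kcal/mol. For this class (96 counted steps), the same change of level shifts the reaction energy by +4.5 kcal/mol in the median, by +2.8 kcal/mol to +6.2 kcal/mol in eight of ten; among those counted, this step lies inside that span. For a further step of this class, its reaction energy at B3LYP-D3(BJ)/def2-SVP plus 4.5 kcal/mol stands for the one at ωB97M-V/def2-TZVP, give or take 1.7 kcal/mol, that span's farthest reach from its median; what the margin covers is the shift's spread among the counted steps, not the error of either level. On this step: 13.7 kcal/mol plus 4.5 kcal/mol gives 18.2 kcal/mol, against 19.6 kcal/mol at ωB97M-V/def2-TZVP; the difference, 1.4 kcal/mol, is inside the margin; the rule aside, 5.9 kcal/mol separates the value at B3LYP-D3(BJ)/def2-SVP from the value at ωB97M-V/def2-TZVP.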